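Which groups sit on the reacting atoms of `C[S@@:5](=O)[O:2][CH2:6][C:7](c1cccc(F)c1)=[CH2:1]>>C[S@:5](=O)([CH2:1][C:7](c1cccc(F)c1)=[CH2:6])=[O:2]`?

Sulfur S5 carries a methyl group and an oxo oxygen, and its remaining drawn bond runs to O2. O2 links S5 to the methylene carbon C6. C6 is bonded to C7, and C7 bears a phenyl ring with fluorine in the meta position, along with the terminal methylene C1 on its double bond.

The step drawn here, read from left to right, is a [2,3] rearrangement of an allyl sulfinate to an allyl sulfone.

Which bonds change? C6-O2 breaks, and C1-S5 forms. C1-C7 drops to a single bond, C7-C6 rises to a double bond, and O2-S5 rises to a double bond.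

Which atoms take part in the ring at the saddle point? S5, O2, C6, C7 and C1 form a ring of five atoms there.

What does the product bear at these atoms? S5 holds the methyl group, two oxo oxygens and C1. C1 is a methylene between sulfur and C7, and C6 is the new terminal methylene.

The geometries come from B3LYP-D3(BJ)/def2-SVP; the barriers, electronic energies in the gas phase, count from the reactant at its lowest located minimum. -0.8 kcal/mol: by so much this step's barrier moves from B3LYP/def2-SVP, 37.0 kcal/mol, to B3LYP-D3(BJ)/def2-SVP, 36.2 kcal/mol. Over 38 steps of the class, computed alike, that change has a median of -1.1 kcal/mol; its middle eight tenths run from -2.2 kcal/mol to -0.3 kcal/mol: this step lies inside that span. For a next step of this class computed alike, add the class's median to its barrier at B3LYP/def2-SVP and allow 1.1 kcal/mol either way for the barrier at B3LYP-D3(BJ)/def2-SVP: eight of ten or more of the counted steps lay inside. 0.8 kcal/mol is this step's miss with nothing added, 0.3 kcal/mol its miss with the median added (37.0 kcal/mol gives 35.9 kcal/mol, against 36.2 kcal/mol at B3LYP-D3(BJ)/def2-SVP); the second is within the allowance. None of the 38 steps counted is this step.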